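In `Fc1cc(F)cc([CH2:9][OH:6])c1.C[C:1](C(F)(F)F)=[O:2]>>Fc1cc(F)cc([CH:9]=[O:6])c1.C[C@@H:1](C(F)(F)F)[OH:2]`, the bonds to be made are H9-C1 and H6-O2, and the bonds to be broken are H9-C9 and O6-H6. The first reactant, `[OH:6][CH2:9]c1cc(F)cc(F)c1`, is a primary benzylic alcohol: its alcohol carbon C9 carries the oxygen O6, which holds H6, along with H9, another hydrogen and a benzene ring. That ring bears two fluorine atoms, both meta to the ring carbon attached to C9. The second reactant, `C[C:1](=[O:2])C(F)(F)F`, is a ketone: C1 is doubly bonded to O2 and carries a methyl group and a trifluoromethyl group. On the right stand the aldehyde `O=Cc1cc(F)cc(F)c1` and the secondary alcohol `C[C@H](O)C(F)(F)F`. The step drawn here, read from left to right, is an uncatalysed transfer of two hydrogens from an alcohol to a carbonyl group.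

On the side of the alcohol, H9-C9 breaks, O6-H6 breaks, and C9-O6 rises to a double bond. C9 keeps its ring and its remaining hydrogen and ends as the carbonyl carbon of the aldehyde. On the side of the ketone, H9-C1 forms, H6-O2 forms, and C1-O2 drops to a single bond. O2 ends as the hydroxyl oxygen of the new alcohol. Each hydrogen thus passes between like atoms: H9 from carbon to carbon, H6 from oxygen to oxygen. C9 has four neighbours in the alcohol and three in the aldehyde, while C1 has three neighbours in the ketone and four in the product alcohol. Those four neighbours of C1 are all different: the methyl group, the trifluoromethyl group, H9 and O2. The product is drawn with one defined configuration at that centre. Fluorine stands on both partners: three atoms in the trifluoromethyl group bonded to C1, and two on the ring attached to C9. No carbon-carbon bond is made or broken anywhere in the step, and no atom carries a formal charge in any of the four structures as drawn. The alcohol gives up H9 and H6 and the ketone takes up both, so the two functions trade places: the ketone carbon C1 becomes an alcohol carbon, and the alcohol carbon C9 becomes a carbonyl carbon.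

At B3LYP-D3(BJ)/def2-SVP in the gas phase: electronic energies, counted from the complex of the two partners; a bond's progress is the share made of its change in Wiberg bond order between the path's two ends. This step's barrier is 26.6 kcal/mol and its reaction energy -9.9 kcal/mol. The saddle point in numbers: H9-C1 1.34 Å (bond order 0.45), H6-O2 1.26 Å (bond order 0.37), H9-C9 1.36 Å (bond order 0.45) and O6-H6 1.13 Å (bond order 0.50). The 40 steps of its class, computed alike, have a median of 51% for how far the four forming and breaking bonds have come at the saddle point, and eight of ten lie between 47% and 54%; here it is 47% on the mean: this step lies at the lower edge of that span, within a point of its end. Cut in two at their median reaction energy, +5.8 kcal/mol, these steps part so: the less uphill half has its saddle points at a median of 50%, the other half at 53%: in this class the bonds have come less far at the saddle points of the less uphill steps; this step is of the less uphill half. Its class beside two others computed alike, in the order of their median reaction energies; each gives that median and the median of how far the bonds have come at the saddle points: a 1,3-dipolar cycloaddition of a nitrile ylide to an alkene, 168 steps: -61.8 kcal/mol, 23%; a 1,3-dipolar cycloaddition of an azimine to an alkene, 183 steps: -29.1 kcal/mol, 39%; this step's class, 40 steps: +5.8 kcal/mol, 51%. A next step of this step's class has 4 points to allow for around the class's median: eight of ten or more of its steps keep within that; less far the less uphill that next step is. At the more reliable ωB97M-V/def2-TZVP the median reaction energy for the 1,3-dipolar cycloaddition of a nitrile ylide to an alkene would be about -70 kcal/mol in place of -61.8 kcal/mol.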